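Let us begin with what the forecaster had on its board: the two structures, the bonds that change, the level, the medium and what was asked. It saw no number of the calculation. We write the step up the way it stood there: `C=CC[N:8]=[N+:9]=[N-:5].N#Cc1cccc([C:2]#[CH:1])c1>>C=CC[n:8]1[n:9][n:5][c:2](-c2cccc(C#N)c2)[cH:1]1`. The step drawn here, read from left to right, is a 1,3-dipolar cycloaddition of an azide to an alkyne. Partner A is `C=CC[N:8]=[N+:9]=[N-:5]`, which bears N5, N8 and N9, and partner B is `[CH:1]#[C:2]c1cccc(C#N)c1`, which bears C1 and C2.

Let us read the drawing slowly. The chain of three nitrogens runs N8, N9, N5, with the allyl group on N8 and N5 at the open end. C1 is the terminal alkyne carbon and carries the hydrogen. C2 carries the aryl ring, and the cyano group on that ring stands meta to the alkyne. In the product N8 is bonded to C1 and N5 to C2, so a ring of five atoms closes, running N8, N9, N5, C2, C1. Two bonds form, N8-C1 and N5-C2.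

Now we follow the forecaster from these structures alone. The forecaster reasoned that the azide must bend and the alkyne must distort before bonding starts. It reasoned that neither partner would be strongly polarized. It expected the cyano group at the meta position to act on the alkyne only inductively, and it judged that the effect on the barrier would be slight. The forecaster concluded that the climb from the weakly bound complex of the two partners would come from these costs. For the saddle point the forecaster expected N8-C1 to be the shorter forming bond. It reasoned that the aryl ring on C2 would keep N5-C2 the longer one. The forecaster concluded that the distortion and the progress of the bonds would make the transition state central.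

Now we turn to the calculation. The saddle point carries a single imaginary frequency of 408i cm-1, and the path runs in one stage. We fix the convention on the board with a line of its own: the level is ωB97M-V/def2-TZVP//B3LYP-D3(BJ)/def2-SVP in the gas phase, the energies are given in electronic energy and a barrier is counted from the complex of the two partners, unless something else is named.

How high is the climb? One figure for our board is a 13.4 kcal/mol barrier above the separated molecules, in electronic energy at B3LYP-D3(BJ)/def2-SVP in the gas phase. Next comes a 23.0 kcal/mol barrier above the complex of the two partners, in electronic energy at ωB97M-V/def2-TZVP//B3LYP-D3(BJ)/def2-SVP in the gas phase. The blind forecast of 25.5 kcal/mol for the barrier in electronic energy above the complex of the two partners at ωB97M-V/def2-TZVP//B3LYP-D3(BJ)/def2-SVP in the gas phase lies 2.5 kcal/mol over the calculated value.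

What does the saddle point ask of each partner in shape? The electronic distortion energy of partner B at B3LYP-D3(BJ)/def2-SVP in the gas phase, 9.1 kcal/mol, is smaller than that of partner A, 17.1 kcal/mol. At that same geometry we also note an electronic interaction energy of -12.9 kcal/mol between the two distorted partners at the transition state at B3LYP-D3(BJ)/def2-SVP in the gas phase.

Let us put the frontier orbitals up next. For the azide side we write the HOMO of partner A at -7.1 eV at B3LYP-D3(BJ)/def2-SVP and the LUMO of partner A at -0.8 eV at B3LYP-D3(BJ)/def2-SVP. Beside them go the HOMO of partner B at -7.1 eV at B3LYP-D3(BJ)/def2-SVP and the LUMO of partner B at -1.9 eV at B3LYP-D3(BJ)/def2-SVP. Crossing the two columns, the gap from the HOMO of partner B to the LUMO of partner A at B3LYP-D3(BJ)/def2-SVP, 6.3 eV, is larger than the gap from the HOMO of partner A to the LUMO of partner B at B3LYP-D3(BJ)/def2-SVP, 5.2 eV.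

Now the bonds themselves, one at a time. The optimised structure has an N8-C1 distance of 2.13 Å at the transition state. The forecast of 2.15 Å for N8-C1 is 0.02 Å longer than the calculated value and counts as a hit. On the other side of the ring we read an N5-C2 distance of 2.27 Å. The forecast of 2.30 Å for N5-C2 is 0.03 Å longer than the calculated value and counts as a hit. Setting the two side by side, N5-C2 at the transition state, 2.27 Å, is longer than N8-C1, 2.13 Å. At the other end of the path the ring has an N8-C1 distance of 1.36 Å at the product end of the path and an N5-C2 distance of 1.37 Å. Let us also look at the motion across the saddle point: N8-C1 makes up 45% of the stretching of the two forming bonds in the imaginary mode, and N5-C2 makes up 55% of the stretching of the two forming bonds in the imaginary mode.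

Two questions remain, one on charge and one on the bonds, and both need a convention of their own. Charges are IAO charges and bond orders are Wiberg bond orders in the IAO basis, at B3LYP-D3(BJ)/def2-SVP.

How much charge passes between the molecules? Partner A has given up 0.04 e of charge at the transition state, and partner B has taken up 0.04 e of charge at the transition state.

And how far have the bonds come? At the saddle point we write down N8-C1 with a bond order of 0.30 at the transition state and N5-C2 with a bond order of 0.26. N8-C1 has covered 23% of the way to its product bond order, and N5-C2 has covered 20% of the way to its product bond order. The two forming bonds have made 21% of their change in bond order on average, and the calculation gives a synchronicity of 0.92 at the transition state. N8-C1 and N5-C2 are about equally far along at the transition state. The blind forecast that the transition state would be central does not hold: the transition state is early.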